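`CC[C:4]#[N+:9][N-:1]c1ccccc1.CO[C:7]#[CH:5]`

Which bonds between C4, C7, N1 and C5 have to be made, and which have to be broken, in `CC[C:4]#[N+:9][N-:1]c1ccccc1.CO[C:7]#[CH:5]>>CC[c:4]1[n:9][n:1](-c2ccccc2)[cH:5][c:7]1OC`?

As drawn, from left to right, this step is a 1,3-dipolar cycloaddition of a nitrile imine to an alkyne.

Two bonds form, C4-C7 and N1-C5, and none of the drawn bonds breaks.

What does the first molecule bring to these bonds? In `CC[C:4]#[N+:9][N-:1]c1ccccc1`, C4, N9 and N1 make an open chain. C4-N9 is drawn as a triple bond, N9 carries a positive formal charge and N1 a negative one. An ethyl group stands on C4 and a phenyl ring on N1, while N9 has no substituent.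

What does the second molecule bring? In `CO[C:7]#[CH:5]`, C7-C5 is a terminal triple bond. C7 carries a methoxy group, attached through its oxygen, and C5 carries a hydrogen.

Which end meets which? The drawing joins the ethyl-bearing C4 to the methoxy-bearing C7, and the phenyl-bearing N1 to the terminal C5.

What stands at the end of the step? In `CC[c:4]1[n:9][n:1](-c2ccccc2)[cH:5][c:7]1OC`, the chain and the alkyne have become a single five-membered ring, in which C4 is followed by N9, N1, C5 and C7. C4-N9 and C7-C5, each drawn triple in its reactant, are now ring bonds. The product carries no formal charges.

Barriers are heights above the separated molecules; the geometries are those optimised in the gas phase, and a solvent model enters by single-point energies on them; barriers are told in electronic energy, at B3LYP-D3(BJ)/def2-SVP.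

From the gas phase to a conductor-like polarizable continuum model of toluene this step's barrier goes from 3.6 kcal/mol to 4.9 kcal/mol: the change of medium shifts the barrier by +1.3 kcal/mol.

Taking the 341 counted steps of the class together, the shift of the barrier has +1.2 kcal/mol as its median and +0.8 kcal/mol to +1.7 kcal/mol as the span of eight in ten; this step, itself counted, lies within that span.

As for a further step of this class, the class's rule gives that step's barrier in the conductor-like model of toluene as the one in the gas phase plus 1.2 kcal/mol; the margin that goes with the estimate is 0.5 kcal/mol, the span's greatest distance from the median; the margin takes up the spread of the shift: how near a continuum model comes to a real solvent is another matter.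

Carried out on this step, the rule gives 3.6 kcal/mol plus 1.2 kcal/mol, that is 4.8 kcal/mol; the barrier computed in the conductor-like model of toluene is 4.9 kcal/mol, a distance of 0.1 kcal/mol, inside the margin; without the 1.2 kcal/mol of the rule the gap is 1.3 kcal/mol.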